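`CC(=O)[CH:7]=[N+:8]=[N-:6].C[C:5]#[C:4]c1ccoc1`

Two bonds have to be made, C7-C4 and N6-C5, in `CC(=O)[CH:7]=[N+:8]=[N-:6].C[C:5]#[C:4]c1ccoc1>>CC(=O)[C@@H:7]1[N:8]=[N:6][C:5](C)=[C:4]1c1ccoc1`. No bond is broken outright as drawn. C7-N8, double in the left-hand molecule, drops to a single bond, and the triple bond C4-C5 becomes a double bond. As drawn, from left to right, this step is a 1,3-dipolar cycloaddition of a diazo compound to an alkyne.

Take the structures atom by atom. C7 carries a hydrogen and the acetyl group and is bonded to N8. N8 bears the positive formal charge, and N6, at the end of the chain, bears the negative one. On the other molecule, C4 carries the furan ring and C5 carries the methyl group. Joining C7 to C4 and N6 to C5 closes a ring of five atoms: C7, N8, N6, C5 and C4. In the drawn product the formal charges are gone, the furan ring and the acetyl group stand outside the new ring, and C7 is a stereocentre.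

Two conventions come in here. Unless something else is named, barriers are counted from the complex of the two partners and given in electronic energy, in the gas phase, at B3LYP-D3(BJ)/def2-SVP. Also, bond orders are Wiberg bond orders in the IAO basis. The path runs in one stage.

How long are C7-C4 and N6-C5 on the climb? In the calculation, 24% into the stretch of the path in which the bonds change, the electronic energy at B3LYP-D3(BJ)/def2-SVP in the gas phase stands at 24.4 kcal/mol above the complex of the two partners; C7-C4 is 2.44 Å long (bond order 0.17), N6-C5 is 2.24 Å long (0.22).

Where does the transition state lie? 34% of the stretch of the path in which the bonds change lies before the transition state. The transition state is s-trans: the oxygen of the carbonyl group on C7 lies on the side of its bond to C7 away from the double bond C7-N8.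

What height does the path reach at that saddle point? The climb comes out as a 25.6 kcal/mol barrier above the complex of the two partners, in electronic energy at B3LYP-D3(BJ)/def2-SVP in the gas phase. Beside it stands a 27.3 kcal/mol barrier above the complex of the two partners, in electronic energy at ωB97M-V/def2-TZVP//B3LYP-D3(BJ)/def2-SVP in the gas phase.

How far have the bond changes come at the transition state? Judged by how far the bond changes have come at the transition state, 28% on average (under 40% early, over 60% late), the transition state is early; the per cent of the stretch says where it lies on the way, which is another measure.

What has become of C7-C4 and N6-C5 further on? On the computed path, 98% into the stretch of the path in which the bonds change, the electronic energy at B3LYP-D3(BJ)/def2-SVP in the gas phase stands at 23.4 kcal/mol below the complex of the two partners; C7-C4 is 1.58 Å long (bond order 0.94), N6-C5 is 1.49 Å long (1.04).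

The path goes on beyond the point at 98% of that stretch: the energy there is still 16.5 kcal/mol above the minimum at the product end of the path. The calculation gives a reaction energy that comes to -39.9 kcal/mol between the minima at the two ends of the path, in electronic energy at B3LYP-D3(BJ)/def2-SVP in the gas phase.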